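`O=[S@@:9]1[CH2:6][C:2](Oc2ccccc2)=[CH:7][CH2:4][O:1]1>>O=[S:9]=[O:1].c1ccc(O[C:2](=[CH2:6])[CH:7]=[CH2:4])cc1`

`O=[S@@:9]1[CH2:6][CH:2]=[CH:7][CH2:4][O:1]1>>O=[S:9]=[O:1].[CH2:6]=[CH:2][CH:7]=[CH2:4]`

Read from left to right, both reactions drawn here are of one class: each is a retro-hetero-Diels-Alder loss of sulfur dioxide from a sultine to a diene.

The single change: C2 carries a phenoxy group in the phenoxy member and a hydrogen in the hydrogen member. Everything else in the two reactants is the same, so the atoms can be gone through for both at once. Each reactant is a six-membered ring running S9, C6, C2, C7, C4, O1 and back to S9, with a double bond between C2 and C7. S9 also bears a second oxygen, doubly bonded, outside the ring.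

Two bonds break: C6-S9 and C4-O1. No bond forms between atoms that were apart. Within the remaining atoms, C6-C2 rises to a double bond and C7-C4 rises to a double bond. C2-C7 drops to a single bond, and O1-S9 rises to a double bond.

The phenoxy group is attached through its oxygen to C2. Neither breaking bond ends on C2, but it is next to C6, an end of the breaking C6-S9 bond. C2 is also an end of C6-C2 and C2-C7.

Both members give sulfur dioxide from S9 and its two oxygens. The carbon chain C6, C2, C7, C4 leaves as the diene: butadiene for the hydrogen member, and butadiene with the phenoxy group on C2 for the phenoxy member.

Each structure is the one optimised in the gas phase, with the solvent model added by a single-point calculation; which barrier is the lower is said only for gaps over 1.0 kcal/mol; every barrier below is an electronic energy at B3LYP-D3(BJ)/def2-SVP; a barrier means, for both members, the height above the reactant at its lowest located minimum. Each member's transition state is the exo one; the endo paths are not compared here.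

For the phenoxy member the barrier in the gas phase is 20.2 kcal/mol, for the hydrogen member it is 21.2 kcal/mol; at 1.0 kcal/mol apart the two are too close to call.

In a conductor-like polarizable continuum model of toluene one finds a barrier of 19.9 kcal/mol for the phenoxy member and of 21.5 kcal/mol for the hydrogen member; the phenoxy member's is the lower by 1.6 kcal/mol.

Going from the gas phase to the conductor-like model of toluene, the barrier of the phenoxy member moves by -0.3 kcal/mol, that of the hydrogen member by +0.3 kcal/mol; taken as the hydrogen member's barrier less the phenoxy member's, the gap is +1.0 kcal/mol in the gas phase and +1.6 kcal/mol in the conductor-like model of toluene, a move of 0.6 kcal/mol.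

Taking the counted pairs of the class together, 240 pairs of 221 reactions, the median size of a barrier's move is 0.3 kcal/mol, that of a gap's move 0.2 kcal/mol; 0.4 kcal/mol or less is the move of eight gaps in ten; of the 117 pairs whose gap is called in the gas phase, the order in the conductor-like model of toluene is the same in 112, the reverse in none and too close to call in 5; this pair is one of those counted.

As for a further pair of this class, the estimate of the gap in the conductor-like model of toluene is the gap in the gas phase, to within 0.4 kcal/mol in eight cases of ten; a single barrier moves further, though by less than twice as much: 0.3 kcal/mol in the median against 0.2 kcal/mol; what is counted is what the change of medium does to a pair's gap, not the error of the continuum model.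

Worked on this pair: a move of 0.6 kcal/mol, beyond the allowance of 0.4 kcal/mol; too close to call in the gas phase, the pair's order is called in the conductor-like model of toluene: the phenoxy member has the lower barrier.

How often such an estimate holds was counted on some computed cases of the class; for further cases it may hold less often.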